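Which groups sit at the reacting atoms of this step, and which bonds change? Take the reaction as drawn: `[CH:9]#[N+:4][CH2-:6].CO/[CH:1]=[CH:8]/C>>CO[C@H:1]1[CH:9]=[N:4][CH2:6][C@@H:8]1C`. The step drawn here, read from left to right, is a 1,3-dipolar cycloaddition of a nitrile ylide to an alkene. In the ylide, C9 carries one hydrogen and is triple-bonded to N4, which bears the formal positive charge; N4 is singly bonded to C6, a methylene end with the formal negative charge. In the other molecule, C1 carries a methoxy group and C8 a methyl group, each carbon also has one hydrogen, and a double bond joins the two carbons, with these groups trans as drawn. Two bonds form, C9-C1 and C6-C8, and C1-C8 drops to a single bond. The link from C9 to N4 is drawn double in the product, a five-membered ring of C1, C9, N4, C6 and C8 with no formal charges.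

Every structure stays as optimised in the gas phase; a solvent model changes the energy alone; the barriers told here are electronic energies, all at B3LYP-D3(BJ)/def2-SVP; barriers are heights above the separated molecules. This step has a barrier of 10.2 kcal/mol in the gas phase and one of 12.2 kcal/mol in a conductor-like polarizable continuum model of acetonitrile; the shift with the change of medium is +2.0 kcal/mol. Among the steps counted for the class, 166 in all, the median of the shifts is +1.8 kcal/mol, and +0.8 kcal/mol to +2.7 kcal/mol is the span of eight in ten; this step, itself counted, lies within that span. Should a further step of the class come up, the barrier in the conductor-like model of acetonitrile is estimated as the one in the gas phase plus 1.8 kcal/mol, in most cases within 1.0 kcal/mol, the farthest that the span runs from its median; what the margin covers is the shift's spread among the counted steps, not a model's error; at 1.0 kcal/mol the margin is over half of the median's 1.8 kcal/mol: the rule says which way the barrier shifts rather than how far. Worked through for this step, 10.2 kcal/mol plus 1.8 kcal/mol equals 12.0 kcal/mol; the calculation in the conductor-like model of acetonitrile gives 12.2 kcal/mol, a distance of 0.2 kcal/mol, inside the margin; the barrier in the gas phase, left as it is, lies 2.0 kcal/mol from the value computed in the conductor-like model of acetonitrile.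

How often such an estimate holds was counted on some computed cases of the class; for further cases it may hold less often.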